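Which bonds have to be made and broken in `CO[CH2:9][C:2]1([N+:7](=[O:1])[O-:4])CCCCCC1>>CO[CH:9]=[C:2]1CCCCCC1.[N:7](=[O:1])[OH:4]`?

One bond has to be made, H9-O4, and two have to be broken, H9-C9 and C2-N7. As drawn, from left to right, this step is a five-centre loss of nitrous acid from a nitroalkane. The reactant, `CO[CH2:9][C:2]1([N+:7](=[O:1])[O-:4])CCCCCC1`, is a saturated seven-membered carbon ring with two substituents on one ring atom. That ring atom is C2, which holds the nitro group through C2-N7 and carries no hydrogen. Its other substituent is a methoxymethyl group, whose carbon C9 has two hydrogens, one of them H9. Read along the drawing, H9, C9, C2, N7 and O4 form an open chain, and H9-O4 joins its two ends. O4 is the nitro oxygen drawn with the negative formal charge, while N7 is drawn with the positive one. The product side holds two separate molecules. One is `CO[CH:9]=[C:2]1CCCCCC1`, an enol ether with the methoxy group on C9. In it C9-C2 rises to a double bond, which stands outside the ring. The other is `[O:1]=[N:7][OH:4]`, nitrous acid, made of N7, O1, O4 and H9, with the former H9 on O4 and both formal charges gone.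

The class is one in which one molecule becomes two; both reaction energies are taken between the separate, relaxed molecules of the two sides, the reactant side's energy being taken off the product side's; geometries, harmonic frequencies and energies are all computed at B3LYP-D3(BJ)/def2-SVP in the gas phase. This step's reaction energy: 23.2 kcal/mol in electronic energy, 19.0 kcal/mol with zero-point energy; the correction is -4.2 kcal/mol. Zero-point energy is what vibrations hold even at absolute zero; one molecule ends as two, so some vibrations have turned into free motion, and the product side holds less zero-point energy. Leaving the class aside and counting all 8,144 computed steps in which one molecule becomes two, none larger than 24 non-hydrogen atoms, the middle one of the corrections is -3.8 kcal/mol; four in five stay between -5.0 kcal/mol and -2.4 kcal/mol; for any such step of a class not counted here: take 3.8 kcal/mol off its electronic reaction energy; margin 1.4 kcal/mol. Counting this class alone, 66 steps give a median correction of -4.3 kcal/mol, four in five between -4.7 kcal/mol and -3.8 kcal/mol; the step told here stands inside that range. To estimate the reaction energy with zero-point energy of a further step of this class, take 4.3 kcal/mol off its electronic reaction energy and allow 0.5 kcal/mol (how far that range reaches from its median); both margins are on the correction between the two kinds of energy, neither on the level's own error. For this step the coarser estimate is 19.4 kcal/mol, the computed value 19.0 kcal/mol: 0.4 kcal/mol away, inside the coarser rule's margin of 1.4 kcal/mol. Worked with the class's median, 23.2 kcal/mol less 4.3 kcal/mol comes to 18.9 kcal/mol, 0.1 kcal/mol from the computed 19.0 kcal/mol, inside the class's margin of 0.5 kcal/mol; the nearer estimate is the class's.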